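The forecaster could see the drawn structures, the bonds that change, the level and the medium, and it could see no number of the calculation. The step as drawn is `C[CH2:9][OH:1].C[C:3](C)=[N:6]c1c(F)c(F)c(F)c(F)c1F>>C[CH:9]=[O:1].C[CH:3](C)[NH:6]c1c(F)c(F)c(F)c(F)c1F`. As drawn, from left to right, this step is an uncatalysed transfer of two hydrogens from an alcohol to an imine. Partner A is `C[CH2:9][OH:1]`, which bears O1, H1, H9 and C9, and partner B is `C[C:3](C)=[N:6]c1c(F)c(F)c(F)c(F)c1F`, which bears C3 and N6.

What can be read off these structures? C9 bears O1 and H9, and O1 bears H1. C3 bears two methyl groups and is double-bonded to N6, and N6 bears the pentafluorophenyl ring. H9-C9 and O1-H1 break, while H9-C3 and H1-N6 form. C9-O1 rises to a double bond, and C3-N6 drops to a single bond.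

What has to be known next is the height of the climb, and structures alone give only an estimate. The forecaster reasoned that a step with no metal or catalyst must move both hydrogens in one concerted event. It argued that the barrier should suffer from two bonds breaking at once and from charges building up in the ring. It expected the pentafluorophenyl ring to make C3 a better acceptor for the hydride and to ease the climb somewhat. The forecaster guessed a figure for the barrier from that balance.

And how far should each hydrogen have moved at the saddle point? The forecaster expected both hydrogens to be partly transferred, and it guessed a length for H9-C9 and one for H1-N6. Both bonds should be stretched to a comparable degree and the reaction should be close to thermoneutral, so the forecaster concluded that the transition state would sit centrally along the path.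

These questions now go to the calculation, where the level is ωB97M-V/def2-TZVP//B3LYP-D3(BJ)/def2-SVP in the gas phase, the energies are given in electronic energy and a barrier is counted from the complex of the two partners, unless something else is named. What does reshaping the partners cost, and what does their contact pay back? The 55.5 kcal/mol of electronic energy to distort partner A, the 12.7 kcal/mol of electronic energy to distort partner B and the electronic interaction energy of -47.0 kcal/mol between them add up to the barrier of 21.2 kcal/mol in electronic energy above the separated molecules at B3LYP-D3(BJ)/def2-SVP in the gas phase. What height does the climb reach from the complex itself? The calculation arrives at a barrier that comes to 40.8 kcal/mol above the complex of the two partners, in electronic energy at ωB97M-V/def2-TZVP//B3LYP-D3(BJ)/def2-SVP in the gas phase. The blind forecast of 33.0 kcal/mol for the barrier in electronic energy above the complex of the two partners at ωB97M-V/def2-TZVP//B3LYP-D3(BJ)/def2-SVP in the gas phase was 7.8 kcal/mol too low.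

Now the geometry, beginning on the carbon side, where C9 has to give up H9. The optimised structure starts from H9-C9 at 1.11 Å at the reactant end of the path and reaches H9-C9 at 1.28 Å at the transition state. The forecast of 1.35 Å for H9-C9 was 0.07 Å too long, which counts as a hit.

What about H1 as it arrives on N6? The path ends with H1-N6 at 1.02 Å at the product end of the path, and the saddle point has H1-N6 at 1.18 Å at the transition state. The forecast of 1.25 Å for H1-N6 was 0.07 Å too long, which counts as a hit.

That leaves the other two bonds, and the computed structure has H9-C3 at 1.48 Å and O1-H1 at 1.31 Å.

Lengths alone leave open how far each bond has come, so a measure of bonding is needed. Here charges are IAO charges and bond orders are Wiberg bond orders in the IAO basis, at B3LYP-D3(BJ)/def2-SVP. Taking the carbon side, H9-C9 stands at 41% of its change in bond order at the transition state, and H9-C3 stands at 38% of its change in bond order. On the side of O1 and N6, O1-H1 stands at 60% of its change in bond order, and H1-N6 stands at 61% of its change in bond order. The four forming and breaking bonds have made 50% of their change in bond order on average. The computed saddle point has a synchronicity of 0.86 at the transition state. The blind forecast that the transition state would be central holds: the transition state is central.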